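`C[BH-:1](C)[O+:8]=[CH:3]Cc1ccc(Cl)cc1`

Read off the structures as drawn, boron B1 carries two methyl groups and the hydrogen H1, while the carbon C3 carries one hydrogen and a methylene group leading to a benzene ring with chlorine para to that methylene: `C[BH-:1](C)[O+:8]=[CH:3]Cc1ccc(Cl)cc1>>C[B:1](C)[O:8][CH2:3]Cc1ccc(Cl)cc1`. As drawn, from left to right, this step is a hydride shift from boron to carbon in the Lewis adduct of a borane and a carbonyl compound. The borane part of the reactant is dimethylborane, and the carbonyl part is an arylacetaldehyde. In this adduct, B1 is four-coordinate and bears a formal negative charge. O8 stands between B1 and C3, bears a formal positive charge and is doubly bonded to C3. H1 passes from B1 to C3: the B1-H1 bond breaks, and H1-C3 forms as a new bond. C3-O8 drops to a single bond in the same step. The product is an alkoxydimethylborane with no formal charges. Its B1 is three-coordinate, bound to two methyl groups and O8. Its C3 has become a second methylene carbon, carrying the former H1 and the original hydrogen, and it is bound to O8 and to the methylene group next to the ring. No structure was relaxed in a solvent model: each such model acts on the gas-phase geometries as they are; every barrier here is an electronic energy at B3LYP-D3(BJ)/def2-SVP; a barrier is counted from the reactant at its lowest located minimum. In the gas phase this step's barrier is 11.2 kcal/mol; in a conductor-like polarizable continuum model of toluene it is 12.6 kcal/mol; the shift with the change of medium is +1.4 kcal/mol. Across the 257 steps counted in this class, this change of medium moves the barrier by +1.5 kcal/mol in the median; +1.1 kcal/mol to +1.9 kcal/mol covers eight of ten steps; this step belongs to those counted and lies within that span. For a further step that belongs to this class, add 1.5 kcal/mol to the value in the gas phase, and the result estimates that step's barrier in the conductor-like model of toluene; the margin that goes with the estimate is 0.4 kcal/mol, the span's greatest distance from the median; such a margin leaves the continuum model's own error aside. With this step's own numbers the rule reads 11.2 kcal/mol plus 1.5 kcal/mol, or 12.7 kcal/mol, and the calculation in the conductor-like model of toluene has 12.6 kcal/mol; the two lie 0.1 kcal/mol apart, inside the margin; had nothing been added, 1.4 kcal/mol would lie between the two.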